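A: One bond to make and one to break in `C[O:7][C:9][CH3:4]>>C[O:7][CH:9]=[CH2:4]`: H4-C9 forms and H4-C4 breaks.

B: What is C9 at the start?

A: Look at `C[O:7][C:9][CH3:4]`. C9 has two neighbours, C4 and O7, and no hydrogen at all. A carbon drawn like that is a carbene carbon.

B: And its neighbours?

A: O7 is the oxygen of a methoxy group. C4 is the carbon of a methyl group, and H4 is one of its three hydrogens.

B: What does the other side look like?

A: In `C[O:7][CH:9]=[CH2:4]` C9 has three neighbours: O7, C4 and the former H4. C4 has two hydrogens left and is a methylene end. C4-C9 rises to a double bond. The product is methyl vinyl ether.

B: Does O7 change its partners?

A: As drawn, O7 is bonded to C9 and to its methyl carbon on both sides.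

B: Does anything enter or leave?

A: Nothing. Both structures contain the same atoms. The step is a shift of one hydrogen between two neighbouring carbons, from C4 to C9.

B: The methyl group on O7 has hydrogens too. Where do they figure?

A: Nowhere in this reaction. The labels put the migrating hydrogen on C4, and the three hydrogens of the other methyl group stay where they are.

B: How high is the pass, then?

A: Energies are electronic, at B3LYP-D3(BJ)/def2-SVP; the barrier is counted from the minimum at the reactant end of the path; each number in a solvent rests on single points at the gas-phase geometries and is set against the gas phase; 0.5 kcal/mol or less counts as about the same. The calculation finds for the shift of H4 from C4 to C9 a barrier of 22.1 kcal/mol in the gas phase. With the conductor-like model, acetonitrile raises the barrier by 0.8 kcal/mol; toluene raises it by 0.5 kcal/mol: the second counts as about the same as in the gas phase. With SMD, acetonitrile raises the barrier by 0.6 kcal/mol; toluene raises it by 0.1 kcal/mol: the second counts as about the same as in the gas phase. For each solvent the two continuum models, the conductor-like one and SMD, give barriers within 0.5 kcal/mol of each other. By charge is meant the IAO charge.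

B: The named atoms as drawn are H4, C4, C9 and O7, the methoxy oxygen on C9: H4-C9 forms, H4-C4 breaks and C4-C9 rises to a double bond.

A: The named atoms bear 0.15 e more charge, whatever its sign, at the transition state than at the reactant end of the path. In every 100 steps computed alike whose named atoms bear over 0.10 e more charge, signs aside, at the transition state, acetonitrile in the conductor-like model lowers the barrier in 62, raises it in 17 and leaves it about the same in 21: this step belongs to the 17 with the higher barrier; in SMD acetonitrile raises this step's barrier.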